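`CC[C:4]#[N+:2][N-:6]C.C=[C:5]=[CH2:7]>>C=[C:5]1[C:4](CC)=[N:2][N:6](C)[CH2:7]1`

`C[N-:6][N+:2]#[C:4]c1ccc(F)cc1.C=[C:5]=[CH2:7]>>C=[C:5]1[C:4](c2ccc(F)cc2)=[N:2][N:6](C)[CH2:7]1`

As drawn, from left to right, either reaction is a 1,3-dipolar cycloaddition of a nitrile imine to an alkene.

The single change between the two structures is the group on C4: an ethyl group in the ethyl member, a 4-fluorophenyl group in the 4-fluorophenyl member. In each member one molecule is a nitrile imine, a chain of C4, N2 and N6, drawn with a triple bond between C4 and N2, a positive charge on N2 and a negative charge on N6, which also carries a methyl group. The other molecule, the same in both members, is allene, three carbons joined by two double bonds: C5 is the central carbon and C7 one of its two methylene ends. Two bonds form, C4-C5 and N6-C7, and no bond breaks. C5-C7 drops to a single bond, and C4-N2, a triple bond as drawn, stands as a double bond in the product. The changed group sits directly on C4, an atom that gains a bond; in the 4-fluorophenyl group the fluorine stands on the ring carbon opposite the one bonded to C4. Each product is a neutral ring of five atoms, C4, N2, N6, C7 and C5, with the methyl group on N6, the varied group on C4 and the remaining methylene end of allene doubly bonded to C5 outside the ring.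

The two barriers have the same kind of zero: the separated molecules; the kind of energy and the level stay the same throughout: electronic energy, at B3LYP-D3(BJ)/def2-SVP; which barrier is the lower is said only for gaps over 1.0 kcal/mol; the geometries come from the gas phase for both media.

The ethyl member's barrier stands at 4.6 kcal/mol and the 4-fluorophenyl member's at 5.5 kcal/mol in the gas phase: 0.9 kcal/mol apart, and so too close to call.

In a conductor-like polarizable continuum model of acetonitrile the calculation gives 6.1 kcal/mol for the ethyl member and 7.2 kcal/mol for the 4-fluorophenyl member: the ethyl member has the lower barrier, by 1.1 kcal/mol.

The ethyl member's barrier moves by +1.5 kcal/mol from the gas phase to the conductor-like model of acetonitrile, the 4-fluorophenyl member's by +1.7 kcal/mol: the gap (the 4-fluorophenyl member's barrier less the ethyl member's) goes from +0.9 kcal/mol to +1.1 kcal/mol and so moves by 0.2 kcal/mol.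

With 52 pairs of 65 reactions of this class counted, 2.4 kcal/mol is the median size of a barrier's move and 0.4 kcal/mol that of a gap's; eight of ten gaps move by 1.1 kcal/mol or less; the order that is called in the gas phase, in 33 pairs, stands in the conductor-like model of acetonitrile in 31, is turned round in none and is too close to call in 2; this pair is among those counted.

With a further pair of the class in view, the gap in the conductor-like model of acetonitrile is estimated as the gap in the gas phase, plus or minus 1.1 kcal/mol in eight cases of ten; a single barrier is another matter: its median move, 2.4 kcal/mol, is at least twice the gap's, 0.4 kcal/mol; what is counted is what the change of medium does to a pair's gap, not the error of the continuum model.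

The gap of this pair moves by 0.2 kcal/mol, which lies within the 1.1 kcal/mol that covers eight cases of ten; and an order that cannot be called in the gas phase is called in the conductor-like model of acetonitrile: the lower barrier is the ethyl member's.

How often such an estimate holds was counted on some computed cases of the class; for further cases it may hold less often.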